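Start with the drawing, tert-butyl member: `CC(C)(C)[C:7]#[N+:9][N-:1]C.FC[C:4]#[CH:8]>>CC(C)(C)[c:7]1[n:9][n:1](C)[cH:8][c:4]1CF`. C7 carries the tert-butyl group and is triply bonded to N9 as drawn. N9 bears the plus charge, and N1 bears the minus charge and a methyl group. On the alkyne, C4 carries the fluoromethyl group and C8 carries only a hydrogen. C7-C4 and N1-C8 are the new bonds, and they close the five-membered ring of the pyrazole `Cn1cc(CF)c(C(C)(C)C)n1`.

The one change: the trifluoromethyl member starts from `C[N-:1][N+:9]#[C:7]C(F)(F)F`, with the same alkyne `[CH:8]#[C:4]CF`. The varied group stands directly on C7, an atom that forms one of the new bonds, and C4 with its fluoromethyl group is the partner in that bond.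

The forecaster reasoned that bonding C7 to C4 would push the tert-butyl group toward the fluoromethyl group and raise that barrier. It reasoned that the trifluoromethyl group would repel the fluoromethyl group more mildly. On the electronic side the forecaster argued that a trifluoromethyl group on C7 would make the nitrile imine more reactive and easier to bend, while a tert-butyl group would add to its stabilisation and demand more energy for distortion. The forecaster concluded that both effects pointed one way and that the trifluoromethyl member would have the lower barrier by a definite gap.

Convention for the energies: unless the sentence names something else, read every energy as electronic energy at ωB97M-V/def2-TZVP on geometries from B3LYP-D3(BJ)/def2-SVP in the gas phase and every barrier as measured from the separated molecules. The blind forecast that the trifluoromethyl member would have the lower barrier does not hold: the barrier in electronic energy above the separated molecules at ωB97M-V/def2-TZVP//B3LYP-D3(BJ)/def2-SVP in the gas phase for the trifluoromethyl member, 6.5 kcal/mol, is higher than that for the tert-butyl member, 4.9 kcal/mol. As for the size, the blind forecast of 2.5 kcal/mol for the gap by which the trifluoromethyl member would lie below the other, both barriers taken in electronic energy above the separated molecules at ωB97M-V/def2-TZVP//B3LYP-D3(BJ)/def2-SVP in the gas phase, came out 4.1 kcal/mol too large. In the calculation, the barrier in electronic energy above the separated molecules at ωB97M-V/def2-TZVP//B3LYP-D3(BJ)/def2-SVP in the gas phase of the tert-butyl member lies 1.6 kcal/mol below that of the trifluoromethyl member.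

Now the transition states. In each member the reacting atoms C7, N9, N1, C8 and C4 form a ring of five atoms. The change sits on C7. Next bond to look at: C7-C4, the one that carbon makes to the alkyne. C7-C4 at the transition state of the tert-butyl member, 2.47 Å, is longer than that bond at the transition state of the trifluoromethyl member, 2.38 Å. The other new bond is N1-C8, at the opposite end of the nitrile imine. N1-C8 at the transition state of the trifluoromethyl member, 2.40 Å, is longer than that bond at the transition state of the tert-butyl member, 2.28 Å.

How far has each bond come? By bond order is meant the Wiberg bond order in the IAO basis, at B3LYP-D3(BJ)/def2-SVP. C7-C4 and N1-C8 are about equally far along at the transition state of the trifluoromethyl member, and at the transition state of the tert-butyl member, N1-C8 and C7-C4 are about equally far along. Across the pair, the two members are about the same in the share of its change in bond order that C7-C4 has made and the share of its change in bond order that N1-C8 has made, all at the transition state. On position along the path, the transition state is early in both members.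

The step ends at the pyrazole, and the reaction energy in electronic energy between the separate, relaxed molecules of the two sides at ωB97M-V/def2-TZVP//B3LYP-D3(BJ)/def2-SVP in the gas phase for the tert-butyl member, -114.7 kcal/mol, is higher than that for the trifluoromethyl member, -119.4 kcal/mol.

Does the N1-C8 distance at the transition state go along with the barrier?

In this pair the lower barrier in electronic energy above the separated molecules at ωB97M-V/def2-TZVP//B3LYP-D3(BJ)/def2-SVP in the gas phase goes with the shorter N1-C8 distance at the transition state.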